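Bonds to make and break, as drawn in `[CH:1]#[N+:3][NH-:2].C[C:5](c1cccs1)=[O:9]>>C[C@@:5]1(c2cccs2)[NH:2][N:3]=[CH:1][O:9]1`: C1-O9 and N2-C5 are new, and none is lost outright. The step drawn here, read from left to right, is a 1,3-dipolar cycloaddition of a nitrile imine to a carbonyl group. One molecule is the nitrile imine in its bare form, a chain of three heavy atoms, C1, N3 and N2, with one hydrogen at each end. C1 has a triple bond to N3, N3 bears the formal plus charge, and N2 bears the formal minus charge. The other molecule is a ketone, with C5 double-bonded to O9. C5 also bears a methyl group and a thiophene ring, joined through the ring carbon next to sulfur. The product is one neutral molecule with a new ring of five atoms, running C5, N2, N3, C1, O9 and back to C5. That ring has one oxygen and two adjacent nitrogens. In it, O9-C5 drops to a single bond, and C1-N3, drawn triple on the left, is drawn double on the right. C5 now bears four different groups: the methyl group, the thiophene ring, O9 and N2. The product is drawn as one mirror form at that carbon. The two levels differ in how the energy is computed, not in the structures: the geometries are those of B3LYP-D3(BJ)/def2-SVP; the comparison is of electronic energies in the gas phase; by reaction energy is meant the difference between the separate, relaxed molecules of the two sides. This step's reaction energy reads -43.5 kcal/mol at B3LYP-D3(BJ)/def2-SVP and -50.6 kcal/mol at ωB97M-V/def2-TZVP; that is a shift of -7.1 kcal/mol. Over 80 counted steps of this class, the same change of level shifts the reaction energy by -6.0 kcal/mol in the median, by -7.6 kcal/mol to -5.0 kcal/mol in eight of ten; this step is among those counted and lies inside that span. As to a further step of the class, the class's rule gives that step's reaction energy at ωB97M-V/def2-TZVP as the one at B3LYP-D3(BJ)/def2-SVP less 6.0 kcal/mol, with a margin of 1.6 kcal/mol, as far as that span reaches from the median; the margin tells how well the one level can stand in for the other in this class, not how accurate either is. For this step the rule yields -43.5 kcal/mol less 6.0 kcal/mol, that is -49.5 kcal/mol, where ωB97M-V/def2-TZVP gives -50.6 kcal/mol, 1.1 kcal/mol away, inside the margin; if the 6.0 kcal/mol is left out, the gap comes to 7.1 kcal/mol.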